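Notes to self on the nitrile oxide plus vinyl sulfide case, forecast against calculation.

On seeing the structures, the forecaster thought of a cycloaddition in which both new bonds would be made in a single transition state. To keep the names straight: partner A is `CCOC(=O)[C:7]#[N+:5][O-:9]`, which bears N5, C7 and O9, and partner B is `[CH2:8]=[CH:4]SC`, which bears C4 and C8. What the drawings show is plain enough. C7-C4 forms and O9-C8 forms, so a five-membered ring closes with the methylthio group on C4 and the ester group on C7. In the drawn product C7-N5 drops to a double bond and C4-C8 drops to a single bond. The whole thing, with labels, is `CCOC(=O)[C:7]#[N+:5][O-:9].CS[CH:4]=[CH2:8]>>CCOC(=O)[C:7]1=[N:5][O:9][CH2:8][C@H:4]1SC`.

Now the reasoning toward the guesses, kept short. The forecaster reasoned that the ester group should pull down the empty orbital of the dipole, and that the methylthio group should push up the filled orbital of the alkene. It reasoned that the alkene would therefore feed electrons into the dipole, and that this should ease the climb compared with a plain alkene. The forecaster argued that the purely electronic part of such a climb should be small, and that joining two molecules into one would cost a good deal of entropy. The free-energy barrier was expected to come mainly from that cost. On the look of the saddle point, the forecaster reasoned that two sigma bonds would be bought with pi bonds, so the step should release much free energy. It reasoned that the transition state should then look like the reactants, with both new bonds expected to be still long. For the two lengths, the forecaster pictured the pairing of C4 with C7 as the more encumbered one. It thought that the bond between the two carbons should therefore be the longer of the two, and that the bond from oxygen to the methylene end would be the shorter. The forecaster assumed that the electronic preference of the alkene would pull the other way, so the difference between the two bonds should stay small.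

On to the calculation, geometry before energies. As for the course of the path, the path runs in one stage. The saddle point is a ring of five reacting atoms and carries a single imaginary frequency of 414i cm-1. The optimised structure there has C7-C4 at 2.16 Å at the transition state. The forecast of 2.28 Å for C7-C4 came out 0.12 Å too long, which counts as a hit. For reference, the finished ring has C7-C4 at 1.51 Å at the product end of the path. The other new bond comes out as O9-C8 at 2.39 Å at the transition state. On that oxygen-carbon contact, the forecast of 2.15 Å for O9-C8 came out 0.24 Å too short. The guess that C7-C4 would be the longer forming bond does not hold: at the transition state the longer one is O9-C8. In the finished ring the same pair of atoms shows O9-C8 at 1.45 Å at the product end of the path.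

Next question: what does each partner pay to reach that geometry? A convention must come before any energy: unless something else is named, an energy here is a free energy (harmonic, 1 atm) at ωB97M-V/def2-TZVP on geometries from B3LYP-D3(BJ)/def2-SVP in the gas phase, and a barrier is counted from the separated molecules. Splitting the saddle point into its two bent pieces, the electronic distortion energy of partner A at B3LYP-D3(BJ)/def2-SVP in the gas phase, 21.1 kcal/mol, is larger than that of partner B, 4.3 kcal/mol. Set against these costs is an electronic interaction energy of -17.7 kcal/mol between the two distorted partners at the transition state at B3LYP-D3(BJ)/def2-SVP in the gas phase. At the geometry level, the climb comes out as a 7.8 kcal/mol barrier in electronic energy above the separated molecules at B3LYP-D3(BJ)/def2-SVP in the gas phase. The orbitals are worth noting beside this: the gap from the HOMO of partner A to the LUMO of partner B at B3LYP-D3(BJ)/def2-SVP, 7.7 eV, is larger than the gap from the HOMO of partner B to the LUMO of partner A at B3LYP-D3(BJ)/def2-SVP, 4.0 eV.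

The step as a whole has a reaction energy of -33.3 kcal/mol in free energy (harmonic, 1 atm) between the separate, relaxed molecules of the two sides at ωB97M-V/def2-TZVP//B3LYP-D3(BJ)/def2-SVP in the gas phase. The number I actually want for the height of the saddle point is a 27.0 kcal/mol barrier in free energy (harmonic, 1 atm) above the separated molecules at ωB97M-V/def2-TZVP//B3LYP-D3(BJ)/def2-SVP in the gas phase. Against that value, the blind forecast of 21.0 kcal/mol for the barrier in free energy (harmonic, 1 atm) above the separated molecules at ωB97M-V/def2-TZVP//B3LYP-D3(BJ)/def2-SVP in the gas phase came out 6.0 kcal/mol too low.

What remains is how far the bonding has come at the saddle point. A word on terms: by bond order is meant the Wiberg bond order in the IAO basis, by charge the IAO charge, at B3LYP-D3(BJ)/def2-SVP. For the carbon-carbon contact, C7-C4 has made 31% of its change in bond order at the transition state. For the other one, O9-C8 has made 23% of its change in bond order. The old pi system shows a C7-N5 bond order of 2.02 and a C4-C8 bond order of 1.63. Over the pair of new bonds, on average the two forming bonds stand at 27% of their change in bond order. Where the saddle point lies along the path: the blind forecast that the transition state would be early holds: this is an early transition state.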